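`CSc1ccc(OCc2n[c:2]([Br:3])c(Cl)n2C)cc1.[Cu:4]<-1(<-[n]2c(cccc2)-c2[n]1cccc2)[N:1]1C(=O)CCC1`

The organic partner is an imidazole ring, and its reacting site is the ring carbon C2, which is bound to Br3. The neighbouring ring carbon bears chlorine, the ring nitrogen beside that carbon bears a methyl group, and the ring carbon between both nitrogens bears an ether arm ending in a methylthio-substituted phenyl ring. The whole step is drawn here: `CSc1ccc(OCc2n[c:2]([Br:3])c(Cl)n2C)cc1.[Cu:4]<-1(<-[n]2c(cccc2)-c2[n]1cccc2)[N:1]1C(=O)CCC1>>[Cu:4]<-1([N:1]2C(CCC2)=O)([Br:3])(<-[n]2c(cccc2)-c2[n]1cccc2)[c:2]1c(n(c(COc2ccc(SC)cc2)n1)C)Cl`.

The step is the cleavage of an aryl-halogen bond at a neutral copper complex, an oxidative addition. At the start Cu4 bears bipyridine and a deprotonated pyrrolidinone. The pyrrolidinone is attached through its ring nitrogen N1, and the bipyridine uses both of its ring nitrogens. Both geometries and energies stem from OrbMol v2, a neural network potential. As drawn, Cu4-C2 and Cu4-Br3 form, and C2-Br3 breaks. The chlorine, the methyl group and the ether arm keep their bonds throughout, and N1 stays on Cu4.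

The drawing leaves some matters open. How do the partners lie before the step starts, and is the aryl halide already attached to the metal? At the start the two drawn molecules form one complex. At the start the aryl halide lies beside the complex and is not bound to Cu4, so the barrier holds its whole approach. Which spin state applies? The complex was taken as a singlet at all three points.

How far along is the new bonding at the transition state, and what shape does the metal take? C2-Br3 goes from 1.87 Å through 2.23 Å at the saddle point to 2.97 Å. At the transition state Cu4-C2 is 2.00 Å, at the end 1.87 Å, and at the transition state Cu4-Br3 is 2.36 Å, at the end 2.32 Å. At the saddle point the angle C2-Cu4-Br3 is 61°, at the end 89°, while the angle N1-Cu4-C2 is 92° in the transition state and 83° at the end. Cu4-N1 runs from 1.96 Å in the transition state to 1.88 Å at the end. The final Cu4 carries the imidazole carbon, the bromide, N1 and both bipyridine nitrogens.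

What does the step cost in energy? OrbMol v2 was fitted to ωB97M-V/def2-TZVPD, and a small network taught at this level on similar steps corrected the electronic energies. The electronic energies hold no zero-point energy. The zero is the starting form, in gas-phase electronic energy. The step carries an activation barrier of 29.4 kcal/mol. Only one starting conformer and arrangement of the partners was followed. Counted from the start, the final form is 20.8 kcal/mol higher, and the final form faces an activation barrier of 8.6 kcal/mol for the way back. Copper holds one nitrogen of the chelating ligand only loosely at the end of this step.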